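`Cl[B:6](Cl)[CH2:8]/[CH:3]=[CH:7]/c1ccoc1>>Cl[B:6](Cl)[C@H:7](c1ccoc1)[CH:3]=[CH2:8]`

`N#CC/[CH:7]=[CH:3]/[CH2:8][B:6](Cl)Cl>>N#CC[C@H:7]([CH:3]=[CH2:8])[B:6](Cl)Cl`

Read from left to right, both reactions drawn here are of one class: each is a 1,3-borotropic shift of an allylboron compound.

Same in both: a boron atom, B6, carrying two chlorines, is bonded to the methylene end C8 of a three-carbon chain C8, C3, C7. C3-C7 is the double bond, drawn trans, and C7 carries one hydrogen and the varied group. The bond changes are the same in both reactions: B6-C7 forms and B6-C8 breaks, so boron ends up at the other end of the allyl unit. In the same step C3-C7 drops to a single bond and C8-C3 rises to a double bond.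

Now the one difference. In the 3-furyl member, C7 bears a 3-furyl group, attached directly through a ring carbon. That ring has five atoms, four carbons and one oxygen. In the cyanomethyl member, C7 bears a cyanomethyl group: a methylene with a cyano group on it. Either way the group sits right on C7, the atom that gains the bond to boron. Products: C7 now holds B6, one hydrogen, the group and the vinyl unit C3, C8, with C8 a terminal methylene. C7 is a stereocentre in both products as drawn.

Gaps of 1.0 kcal/mol or less are left uncalled; the zero of both barriers is the reactant at its lowest located minimum; both kinds of energy rest on the geometries computed at B3LYP-D3(BJ)/def2-SVP, and the harmonic frequencies are computed there too; the level and the medium stay the same throughout: B3LYP-D3(BJ)/def2-SVP, in the gas phase; the zero-point-corrected energy is the electronic energy plus the zero-point energy of the harmonic vibrations.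

In electronic energy the barrier is 26.7 kcal/mol for the 3-furyl member and 24.7 kcal/mol for the cyanomethyl member; between the two lies a gap of 2.0 kcal/mol, the cyanomethyl member being the lower.

The 3-furyl member's barrier stands at 26.2 kcal/mol and the cyanomethyl member's at 24.7 kcal/mol in the zero-point-corrected energy; the cyanomethyl member's is the lower by 1.5 kcal/mol.

With the change of the kind of energy the 3-furyl member's barrier moves by -0.5 kcal/mol and the cyanomethyl member's by 0.0 kcal/mol; the cyanomethyl member's barrier less the 3-furyl member's makes a gap of -2.0 kcal/mol before the change and of -1.5 kcal/mol after, a move of 0.5 kcal/mol.

For the 130 pairs counted in this class, which 95 reactions make up, barriers move by 0.5 kcal/mol in the median, gaps by 0.3 kcal/mol, each taken without its sign; in eight of ten pairs the gap moves by 0.6 kcal/mol at most; of the 88 pairs whose gap is called in electronic energy, the order in the zero-point-corrected energy is the same in 72, the reverse in none and too close to call in 16; this pair is one of those counted.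

If a further pair of this class is in question, the gap in electronic energy carries over to the zero-point-corrected energy as it is, within 0.6 kcal/mol in eight cases of ten; a barrier by itself moves by 0.5 kcal/mol in the median, more than a gap (0.3 kcal/mol) but less than twice as far; what is counted is what the change of the kind of energy does to a pair's gap, not the error of the harmonic treatment.

For this pair the gap's move is 0.5 kcal/mol: within the 0.6 kcal/mol that covers eight cases of ten; and the order stands: the lower barrier is the cyanomethyl member's in electronic energy and in the zero-point-corrected energy.

How often such an estimate holds was counted on some computed cases of the class; for further cases it may hold less often.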